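As drawn, `S(=O)(c1ccc(Br)cc1)(N1[C@@H](C(=O)[C@@](OCC(F)(F)F)([O-:6])[NH2+:7]CCC)Cc2ccccc2C1)=O.c1[c:4]([nH:3]ccc1)=[O:8]>>c1cc(ccc1S(=O)(=O)N1Cc2c(C[C@@H]1C(=O)[C@@]([OH:6])([NH:7]CCC)OCC(F)(F)F)cccc2)Br.c1c[n:3][c:4]([OH:8])cc1` puts N7 and O6 on one carbon of the substrate. N7 bears a formal positive charge, a propyl group and two hydrogens, one of them H7. O6 bears a formal negative charge. The same carbon also carries a trifluoroethoxy group and a ketone carbonyl. The pyridone is a six-membered ring. In it, N3 bears H3 and is bonded to C4, and C4 carries O8 as a carbonyl oxygen.

Which bonds change between the two sides? O6-H3 and H7-O8 form, while N7-H7 and N3-H3 break. O8-C4 drops to a single bond, and the ring of the product carries a hydroxyl group on C4. Neither formal charge of the substrate remains in the product. In kind, the step is a proton relay via 2-pyridone which converts a zwitterionic tetrahedral adduct into the neutral form.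

How long are the four bonds at the saddle point, and does one hydrogen stand closer to its new partner than the other? The reactant has an N7-H7 length of 1.04 Å at the reactant end and an N3-H3 distance of 1.05 Å at the reactant end of the path. For the two breaking bonds, N3-H3 at the transition state, 1.36 Å, is longer than N7-H7, 1.09 Å. For the two forming bonds, O6-H3 at the transition state, 1.14 Å, is shorter than H7-O8, 1.51 Å. And in the product? There the calculation shows O6-H3 of length 0.99 Å at the product end of the path and an H7-O8 distance of 1.01 Å at the path's end.

What do the bonds look like when their strength is counted instead of their length? Wiberg bond orders were computed with GFN2-xTB. Around H3 the optimised structure shows N3-H3 with a bond order of 0.36 at the saddle point beside O6-H3 with a bond order of 0.51. Around H7 it has N7-H7 with a bond order of 0.71 beside H7-O8 with a bond order of 0.17. For the carbon-oxygen bond of the pyridone there is O8-C4 with a bond order of 1.39.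

How large is the barrier, and where does the step come out? The scale is gas-phase electronic energy, from the reactant-side minimum, unless noted; in that minimum the molecules form one complex. The coordinates and energies rest on OrbMol v2, a neural network potential. For this step the computation returns a barrier of 4.7 kcal/mol. The two sides are separated by a -0.2 kcal/mol reaction energy from one end of the path to the other, where the products lie together as one complex. A single starting conformer stands behind the barrier. The potential mimics ωB97M-V/def2-TZVPD. One shift fitted to DFT on like steps lowered the energy of the saddle point by three tenths of a kcal/mol.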